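Look at the four-membered ring of atoms in which the bonds change: at the saddle point the carbons that are joining also form a ring of three with a spectator oxygen. Which atoms are involved? Read them off the labelled reaction, `N[c:7]1[n:4][cH:8]o[cH:5]1>>N[C:7]1=[N:4][CH:8]2O[CH:5]21`. The reactant `N[c:7]1[cH:5]o[cH:8][n:4]1` is a five-membered ring that holds one oxygen and one nitrogen, with an amino group on C7. C8 lies between the ring oxygen and N4, and C5 lies between the ring oxygen and C7. You can see that C8 and C5 are both joined to the same oxygen but have no bond to each other in the reactant.

What happens in the step? The bond C8-C5 forms across the ring. With the oxygen that bridges them, the product `N[C:7]1=[N:4][CH:8]2O[CH:5]12` then contains a three-membered ring fused to a four-membered one. In the drawing of the product, C7-C5 drops to a single bond, C8-N4 drops to a single bond, and C7-N4 rises to a double bond. The amino group stays on C7 throughout.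

Now you need energies, and with them a convention: what follows is electronic energy at B3LYP-D3(BJ)/def2-SVP in the gas phase wherever nothing else is named, with each barrier counted from the minimum at the reactant end of the path. The saddle point and the minima on both sides were optimised at B3LYP-D3(BJ)/def2-SVP, and the two other levels are single points on those structures.

So here are the questions for you. How much does the barrier move when the level changes? Which way does it move?

Take the shifts one level at a time, starting with the nearest name. The calculation gives this result: set against B3LYP-D3(BJ)/def2-SVP, B3LYP/def2-SVP//B3LYP-D3(BJ)/def2-SVP moves the barrier, counted from the minimum at the reactant end of the path, by 0.4 kcal/mol, which counts as about the same, both in electronic energy in the gas phase. What about the other functional with its other basis set? There, set against B3LYP-D3(BJ)/def2-SVP, M06-2X/def2-TZVP//B3LYP-D3(BJ)/def2-SVP lowers the barrier, counted from the minimum at the reactant end of the path, by 2.8 kcal/mol, both in electronic energy in the gas phase.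

How high is the climb itself? In the calculation, keeping the structures of the saddle point and of the minima on both sides as B3LYP-D3(BJ)/def2-SVP gave them, the barrier in electronic energy above the minimum at the reactant end of the path in the gas phase is 88.9 kcal/mol at B3LYP-D3(BJ)/def2-SVP, 88.5 kcal/mol at B3LYP/def2-SVP and 86.1 kcal/mol at M06-2X/def2-TZVP.

And where does the product minimum lie relative to the reactant minimum? The geometry's own level yields a reaction energy in electronic energy between the minima at the two ends of the path at B3LYP-D3(BJ)/def2-SVP in the gas phase that comes to 62.7 kcal/mol. Next in the same order you find a reaction energy in electronic energy between the minima at the two ends of the path at B3LYP/def2-SVP//B3LYP-D3(BJ)/def2-SVP in the gas phase that comes to 62.2 kcal/mol. The remaining level yields a reaction energy in electronic energy between the minima at the two ends of the path at M06-2X/def2-TZVP//B3LYP-D3(BJ)/def2-SVP in the gas phase that comes to 57.7 kcal/mol.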